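In `C[C:4](C)([C:2]#[CH:7])[O:1][S@@:3](=O)Cc1ccccc1>>C[C:4](C)=[C:2]=[CH:7][S:3](=O)(Cc1ccccc1)=[O:1]`, which bonds have to be made and which broken?

C7-S3 has to form and C4-O1 has to break. The step drawn here, read from left to right, is a [2,3] rearrangement of a propargyl sulfinate to an allenyl sulfone.

On the left, C4 carries two methyl groups, the alkyne carbon C2 and the oxygen O1. C2 is triple-bonded to C7, and C7 bears one hydrogen at the open end of the alkyne. O1 is singly bonded to C4 on one side and to S3 on the other. S3 has three neighbours as drawn: O1, a second oxygen joined by a double bond, and the methylene carbon of a benzyl group. Its configuration is drawn as defined. Read along the labelled atoms, the chain runs C7, C2, C4, O1, S3, with the two partners of the new bond at its two ends.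

On the right, the chain runs O1, S3, C7, C2, C4. C7-S3 is the new bond, and C4-O1 is gone. C2-C4 rises to a double bond. C7-C2 is drawn triple on the left and double on the right, and C2 stands between two double bonds as the middle carbon of the allene. C4, with its two methyl groups, is one end of that allene; C7, with its hydrogen and S3, is the other. O1-S3 rises to a double bond. The product's S3 is drawn with no configuration mark. It has four neighbours as drawn: O1 and the second oxygen, each by a double bond, the benzyl methylene carbon and C7.

The geometries come from B3LYP-D3(BJ)/def2-SVP and stay the same at both levels; a reaction energy is the difference between the reactant and the product, each at its lowest located minimum; all energies are electronic energies in the gas phase. At M06-2X/def2-TZVP this step's reaction energy is -12.2 kcal/mol; at ωB97M-V/def2-TZVP it is -14.4 kcal/mol: a shift of -2.2 kcal/mol. In this class, with 85 steps counted, the median shift is -3.1 kcal/mol, with eight of ten between -3.6 kcal/mol and -2.5 kcal/mol; this step, not one of those counted, lies over that span. For a further step in this class, the reaction energy at ωB97M-V/def2-TZVP is estimated as the one at M06-2X/def2-TZVP less 3.1 kcal/mol, allowing 0.6 kcal/mol (how far that span reaches from its median); the margin tells how well the one level can stand in for the other in this class, not how accurate either is. This step by the rule: -12.2 kcal/mol less 3.1 kcal/mol comes to -15.3 kcal/mol, where ωB97M-V/def2-TZVP gives -14.4 kcal/mol, 0.9 kcal/mol away, outside the margin; the rule aside, 2.2 kcal/mol separates the value at M06-2X/def2-TZVP from the value at ωB97M-V/def2-TZVP.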